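Three bonds have to change in `C[C:6](C)([S@@+:4](c1ccccc1F)[CH2-:1])[CH3:9]>>Fc1ccccc1[S:4][CH3:1].C[C:6](C)=[CH2:9]`: H9-C1 forms, H9-C9 breaks and C6-S4 breaks. The step drawn here, read from left to right, is an alpha',beta elimination of a free sulfonium ylide over five centres, the ylide carbon taking the beta hydrogen, giving an alkene and a sulfide. The reactant is neutral overall and is drawn with two formal charges: S4 bears the positive one, and C1, a methylene carbon bonded only to S4 and its two hydrogens, bears the negative one. S4 has three substituents, namely C1, an ortho-fluorophenyl ring and a tert-butyl group attached through its quaternary carbon C6, and it is drawn as a stereocentre. Besides S4, C6 carries three methyl groups; one of them is labelled, with C9 as its carbon and H9 as one of its three hydrogens. The fluorine stands on the ring carbon next to the one bonded to S4, and the ring has no other substituent. Two molecules result from the step. In the sulfide, C1 is a methyl carbon bearing the former H9, and S4, now free of formal charge, has two substituents, C1 and the ring. In isobutene, C9-C6 rises to a double bond, with C9 a methylene end and C6 bearing two methyl groups. Harmonic frequencies, geometries and energies all come from B3LYP-D3(BJ)/def2-SVP; an ideal gas, 1 atm, 298.15 K; both barriers are heights above the reactant at its lowest located minimum; throughout this class one molecule passes through the saddle point. To reach a free energy of activation the electronic barrier is corrected for zero-point energy, for thermal enthalpy and, through minus the temperature times its change, for entropy. This step shows 9.2 kcal/mol as electronic barrier and 6.9 kcal/mol in free energy, hence a correction of -2.3 kcal/mol. Four in five corrections among 62 counted steps of this class fall between -2.4 kcal/mol and -1.3 kcal/mol; the median is -1.9 kcal/mol; the step told here lies inside that range. A margin of 0.6 kcal/mol around the electronic barrier less 1.9 kcal/mol took in at least four in five of these steps: keep it for a further step. 9.2 kcal/mol less 1.9 kcal/mol leaves 7.3 kcal/mol; computed: 6.9 kcal/mol; the gap, 0.4 kcal/mol, lies inside the margin. On the same geometries the more reliable ωB97M-V/def2-TZVP gives this step an electronic barrier of 20.1 kcal/mol.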